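`COC(OC)[C@@H:2]([C:6]#[CH:4])[O:1][CH:8]=[CH2:3]`

Which bonds have to be made and which broken between C3, C4, O1 and C2 as you go across `COC(OC)[C@@H:2]([C:6]#[CH:4])[O:1][CH:8]=[CH2:3]>>COC(OC)[CH:2]=[C:6]=[CH:4][CH2:3][CH:8]=[O:1]`?

The step drawn here, read from left to right, is a propargyl Claisen-type [3,3]-sigmatropic rearrangement to an allene. In the computed transition state, the group on the carbon losing its bond to oxygen is pseudo-equatorial: seen along the breaking bond, it lies farther than that carbon's hydrogen from the carbon beyond the oxygen; a further search found a pseudo-axial saddle point higher in electronic energy, so this record holds the lower of two found, not shown lowest.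

Read the answer off the labels: C3-C4 forms and O1-C2 breaks. What is the molecule on the left? It is a vinyl ether: O1 links C2 to C8, and C8 carries one hydrogen and a double bond to C3, the methylene end of the vinyl group. C2 is drawn as a stereocentre, with a hydrogen, the dimethoxymethyl group and an ethynyl group on it. In that ethynyl group, C6 is the inner carbon and C4 the terminal one, with its single hydrogen. And on the right? You have an allene and an aldehyde in one chain. C2, C6 and C4 make up the allene, with no stereo mark drawn. C2 carries a hydrogen and the dimethoxymethyl group, and C4 carries a hydrogen and C3. C3 is now a methylene between C4 and the aldehyde carbon C8. What becomes of the other bonds? C8-O1 rises to a double bond, and C3-C8 drops to a single bond. C2-C6 rises to a double bond, and C6-C4, triple on the left, is double on the right.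

Each reaction energy is taken between the reactant and the product, each at its lowest located minimum; one set of geometries, optimised at B3LYP-D3(BJ)/def2-SVP, serves both levels; all energies are electronic energies in the gas phase. This step's reaction energy reads -18.3 kcal/mol at M06-2X/def2-TZVP and -21.0 kcal/mol at ωB97M-V/def2-TZVP, a shift of -2.7 kcal/mol. In this class, with 197 steps counted, the same change of level shifts the reaction energy by -3.1 kcal/mol in the median, by -3.8 kcal/mol to -2.7 kcal/mol in eight of ten; this step, not one of those counted, lies at the upper end of that span. Given a further step of the class, the estimate of the reaction energy at ωB97M-V/def2-TZVP is the value at M06-2X/def2-TZVP less 3.1 kcal/mol, usually to within 0.7 kcal/mol (how far that span reaches from its median); what the margin covers is the shift's spread among the counted steps, not the error of either level. For this step the rule yields -18.3 kcal/mol less 3.1 kcal/mol, that is -21.4 kcal/mol; at ωB97M-V/def2-TZVP the calculation gives -21.0 kcal/mol, 0.4 kcal/mol away, inside the margin.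

How often such an estimate holds was counted on some computed cases of the class; for further cases it may hold less often.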